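The step to be discussed is `C[C:3]#[N+:1][CH-:5][C:4](Cl)=[C:8](C)[CH3:10]>>C/[CH:3]=[N:1]/[CH:5]=[C:4](/Cl)[C:8](C)=[CH2:10]`. Read from the drawing, the hydrogen H10 sits on C10, a methyl carbon attached to C8. C8 carries a second methyl group and is double-bonded to C4, which bears the chlorine. C4 is joined to C5, the carbon with the formal negative charge, and C5 is joined to N1, the nitrogen with the formal positive charge. N1 is triply bonded to C3, and C3 carries a methyl group of its own.

The step drawn here, read from left to right, is a [1,6] shift of hydrogen from a methyl group, cis to the dipole on the far carbon of the vinyl group, to the nitrile carbon of a C-vinyl nitrile ylide, giving a 2-azatriene.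

In the drawing, one bond breaks, H10-C10, and one forms, H10-C3. The chain is rewritten in the same step: C10-C8 rises to a double bond, C4-C5 rises to a double bond, C8-C4 drops to a single bond, and N1-C3 drops from a triple to a double bond. Several questions are open from the structures alone. Where does the hydrogen stand between C10 and C3 at the transition state? How far has each of its two bonds changed, and how far has the chain? What charge does the hydrogen carry on its way? How high is the barrier, and where does the step end?

For the bond changes, the bond orders are of Wiberg's kind, in the IAO basis and the charges are IAO charges, at B3LYP-D3(BJ)/def2-SVP. The optimised saddle point has H10-C3 at 1.45 Å and H10-C10 at 1.29 Å at the transition state. Its bond orders are H10-C3 with a bond order of 0.37 and H10-C10 with a bond order of 0.55. In terms of progress, H10-C3 has covered 40% of the way to its product bond order, and H10-C10 has covered 42% of the way to its product bond order. H10-C10 and H10-C3 are about equally far along at the transition state, and the calculation assigns a synchronicity of 0.99 at the transition state. The transition state is central, and the path has a single stage.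

Along the chain, the same structure has C10-C8 with a bond order of 1.24 at the transition state, C4-C5 with a bond order of 1.30 and C8-C4 with a bond order of 1.48. The bond N1-C5, drawn single on both sides, stands at N1-C5 with a bond order of 1.39.

On the migrating atom itself, the calculation places a charge of 0.13 e on H10 at the reactant end of the path beside a charge of 0.12 e on H10 at the transition state.

For the energetics, unless something else is named, an energy here is an electronic energy at PBE0-D3(BJ)/def2-SVP on geometries from B3LYP-D3(BJ)/def2-SVP in the gas phase and a barrier is counted from the minimum at the reactant end of the path. This step has a 9.0 kcal/mol barrier at PBE0-D3(BJ)/def2-SVP//B3LYP-D3(BJ)/def2-SVP in the gas phase, in electronic energy, above the minimum at the reactant end of the path. It ends with a reaction energy of -17.6 kcal/mol at PBE0-D3(BJ)/def2-SVP//B3LYP-D3(BJ)/def2-SVP in the gas phase, in electronic energy, between the minima at the two ends of the path.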